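`Br[C+]([CH:7]=[CH2:3])[CH:9]=[CH2:5]>>BrC1=[CH:9][CH2:5][CH2:3][CH+:7]1` and `c1cc([C+]([CH:7]=[CH2:3])[CH:9]=[CH2:5])co1>>c1cc(C2=[CH:9][CH2:5][CH2:3][CH+:7]2)co1`. Read from left to right, both reactions drawn here are of one class: each is a 4 pi electrocyclic ring closure of a pentadienyl cation.

The two structures differ in one group: the bromo member carries a bromine atom on the central carbon of the chain, and the 3-furyl member carries a 3-furyl group on that same carbon. Each reactant is a pentadienyl cation: five carbons in a chain, with the formal positive charge drawn on the central carbon, which bears no label. Two vinyl arms flank that carbon, one made of C7 and C3, the other of C9 and C5, with C3 and C5 as the terminal methylene carbons. In both reactions C3-C5 forms between these two ends, and no bond breaks. C3-C7 drops to a single bond, and C9-C5 drops to a single bond. The changed group stands outside these bonds: the carbon that holds it is bonded to C7 and C9, two bonds away from C3 and from C5. Each product is a cyclopentenyl cation, a five-membered all-carbon ring. The changed group stands on a carbon of the ring double bond, whose partner is C9; the formal positive charge is drawn on C7, and C3 and C5 are ring methylene carbons.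

The numbers compared are barriers at B3LYP-D3(BJ)/def2-SVP in the gas phase; the geometries come from B3LYP-D3(BJ)/def2-SVP for both kinds of energy, the harmonic frequencies from the same level; no lower barrier is named where the two lie within 1.0 kcal/mol; for either member a barrier is the height above the reactant at its lowest located minimum; 298.15 K and 1 atm, ideal gas, are the conditions of the free energies. The barriers in electronic energy are 14.1 kcal/mol for the bromo member and 16.1 kcal/mol for the 3-furyl member: the bromo member has the lower barrier, by 2.0 kcal/mol. For the bromo member the barrier in free energy is 14.5 kcal/mol, for the 3-furyl member it is 16.0 kcal/mol: the two lie 1.5 kcal/mol apart, and the bromo member has the lower barrier. Going from electronic energy to free energy, the barrier of the bromo member moves by +0.4 kcal/mol, that of the 3-furyl member by -0.1 kcal/mol; the gap, the 3-furyl member's barrier less the bromo member's, goes from +2.0 kcal/mol to +1.5 kcal/mol: a move of 0.5 kcal/mol. Over 45 counted pairs, made of 32 reactions of this class, the median size of a barrier's move is 0.1 kcal/mol, that of a gap's move 0.2 kcal/mol; 0.7 kcal/mol or less is the move of eight gaps in ten; counted over the 40 pairs whose gap is called in electronic energy: the same order in free energy in 38, the other order in none, too close to call in 2; this pair is among those counted. If a further pair of this class is in question, carry the gap over from electronic energy to free energy unchanged and allow 0.7 kcal/mol, which covers eight cases of ten; the barriers themselves move no further in this class: 0.1 kcal/mol in the median against 0.2 kcal/mol; how true the harmonic treatment is lies outside these numbers. This pair's gap moves by 0.5 kcal/mol, within the allowance of 0.7 kcal/mol; and the order stands: the lower barrier is the bromo member's in electronic energy and in free energy.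

How often such an estimate holds was counted on some computed cases of the class; for further cases it may hold less often.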